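`O=[c:2]1[o:1][n:6][c:4](-[c:7]2ccncc2)[o:9]1>>O=[C:2]=[O:1].c1c[c:7]([N:6]=[C:4]=[O:9])ccn1`

`O=[c:2]1[o:1][n:6][c:4](-[c:7]2ccccn2)[o:9]1>>O=[C:2]=[O:1].c1cc[c:7]([N:6]=[C:4]=[O:9])nc1`

Taken from left to right as drawn, each of the two reactions is a loss of carbon dioxide from a dioxazolone to an isocyanate (the Lossen type).

The single change between the two structures is the position of the ring nitrogen in the pyridyl group. On the left-hand side of each reaction stands one molecule, a five-membered dioxazolone ring built from C2, O1, N6, C4 and O9, with a carbonyl oxygen on C2 and the pyridyl group joined to C4 through C7. On the right-hand side stand two molecules: carbon dioxide, made up of C2, O1 and the carbonyl oxygen, and a pyridyl isocyanate, in which C7 carries the chain N6, C4, O9. One bond is new, C7-N6. Three bonds are gone: C7-C4, N6-O1 and C2-O9. O1-C2 rises to a double bond, and so does C4-O9. The pyridyl group sits on C4 on the left-hand side and on N6 on the right-hand side, and its attaching atom C7 is itself an atom whose bonds change. In the 2-pyridyl member the ring nitrogen is bonded directly to C7, next to that atom on both sides. In the 4-pyridyl member it lies further off, opposite C7, with two ring carbons between them on either path round the ring.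

A difference of 1.0 kcal/mol or less is too close to call; above that, the lower reaction energy is the more negative or less positive one; both reaction energies are defined alike: the difference between the separate, relaxed molecules of the two sides, with the left-hand side subtracted; the four reaction energies are electronic energies, computed at B3LYP-D3(BJ)/def2-SVP; the structures of reactants and products were optimised once, in the gas phase, and both media use them. In the gas phase, -43.3 kcal/mol is computed as the reaction energy of the 4-pyridyl member, -47.1 kcal/mol as that of the 2-pyridyl member; the two differ by 3.8 kcal/mol, with the 2-pyridyl member the lower. For the reaction energy in a conductor-like polarizable continuum model of acetonitrile the calculation returns -42.8 kcal/mol for the 4-pyridyl member and -44.9 kcal/mol for the 2-pyridyl member; the 2-pyridyl member's reaction energy is the lower of the two, by 2.1 kcal/mol. Subtracting the 4-pyridyl member's reaction energy from the 2-pyridyl member's gives the energy of a formal exchange: the 2-pyridyl member's reaction forwards, the 4-pyridyl member's backwards. Between the gas phase and the conductor-like model of acetonitrile the shifts in reaction energy are +0.5 kcal/mol for the 4-pyridyl member, +2.2 kcal/mol for the 2-pyridyl member; the difference reads -3.8 kcal/mol in the gas phase and -2.1 kcal/mol in the conductor-like model of acetonitrile and so changes by 1.7 kcal/mol. The count for this class covers 269 pairs built from 190 reactions: the median shift of a reaction energy is 1.1 kcal/mol in size, the median change of a difference 0.2 kcal/mol; eight in ten differences change by 0.5 kcal/mol or less; a lower member can be named in the gas phase in 104 pairs: in the conductor-like model of acetonitrile the same member is lower in 96, the other in none, and the call is too close in 8; the pairs counted for the class include this pair. If a pair is a new one of this class, the difference in the conductor-like model of acetonitrile can be put equal to the one in the gas phase, a rule that is off by 0.5 kcal/mol or less eight times out of ten; the lower member stays the lower in 96 of 104 pairs that can be ranked; single reaction energies are shifted at least twice as much, 1.1 kcal/mol against 0.2 kcal/mol in the median; whether the continuum model is right in itself, these counts do not say. In this pair the difference changes by 1.7 kcal/mol, outside the rule's 0.5 kcal/mol; the ranking is the same both times: the 2-pyridyl member lies lower in the gas phase and in the conductor-like model of acetonitrile.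

How often such an estimate holds was counted on some computed cases of the class; for further cases it may hold less often.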